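What do the two paths share? They start from the same pair of molecules, the alkyne `c1cc([C:5]#[CH:9])co1` and the sulfur compound `C[S:7][OH:3]`. The furan ring of the alkyne has five ring atoms, one of them oxygen. C5 carries that ring, and C9 carries a hydrogen of its own. The partner has a methyl group on S7, with O3 on S7 and H3 on O3. In both paths O3-H3 breaks, S7 goes to one alkyne carbon, H3 goes to the other, and O3 ends up drawn double to S7. C5-C9, drawn triple in the alkyne, is drawn double in both products. Each path is a single step with one transition state.

Where do they part? Only at the question of which carbon takes which atom. One path is drawn as `c1cc([C:5]#[CH:9])co1.C[S:7][OH:3]>>C[S@@:7]([C:5](c1ccoc1)=[CH2:9])=[O:3]`. Here C5-S7 forms and C9-H3 forms, and the product `[CH2:9]=[C:5](c1ccoc1)[S@:7](C)=[O:3]` has sulfur and ring on the same carbon, with C9 as a methylene end. The other path is drawn as `c1cc([C:5]#[CH:9])co1.C[S:7][OH:3]>>C[S@@:7](/[CH:9]=[CH:5]/c1ccoc1)=[O:3]`. Here C9-S7 forms and C5-H3 forms, and the product `C[S@:7](=[O:3])/[CH:9]=[CH:5]/c1ccoc1` has sulfur and ring on opposite carbons of the double bond. The drawings settle the atoms and nothing beyond them. Three things stay open, and each needs a number. Which transition state stands at the greater height? How evenly do the bonds change on each path? Does S7 carry the same charge in the two transition states?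

Before counting anything at the transition states, a sceptic asks what the words mean. The charges are IAO charges and the bond orders are of Wiberg's kind, in the IAO basis, at B3LYP-D3(BJ)/def2-SVP.

Take the path with C5-S7 and C9-H3 as its new bonds. H3 has to pass from O3 to C9. Is the bond being lost further on than the bond being made, or the reverse? At the transition state of the sulfur at more substituted carbon path, O3-H3 and C9-H3 are about equally far along. A charge says something here only when the carbons are set side by side, path against path. The calculation places a charge of -0.34 e on C9 at the transition state of the sulfur at more substituted carbon path and a charge of -0.02 e on C5.

Now the other path, where H3 has to pass from O3 to C5. The same test applies. O3-H3 and C5-H3 are about equally far along at the transition state of the sulfur at less substituted carbon path. Its two alkyne carbons show a charge of -0.18 e on C5 at the transition state of the sulfur at less substituted carbon path and a charge of -0.23 e on C9.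

Heights come next, and a height needs its terms fixed. Unless the sentence names something else, read every energy as electronic energy at ωB97M-V/def2-TZVP on geometries from B3LYP-D3(BJ)/def2-SVP in the gas phase and every barrier as measured from the separated molecules. How high, then, does each path reach? In the calculation, from the sulfur at more substituted carbon path to the sulfur at less substituted carbon path the barrier in electronic energy above the separated molecules at ωB97M-V/def2-TZVP//B3LYP-D3(BJ)/def2-SVP in the gas phase goes up by 1.3 kcal/mol, from 12.7 kcal/mol to 14.0 kcal/mol. Set side by side, the sulfur at more substituted carbon path is favoured over the sulfur at less substituted carbon path, of the paths computed.

A sceptic stops at a gap of this kind and asks what differs between the two transition states. One overall measure comes up for checking: the two paths are about the same in the mean share of their change in bond order that the three forming and breaking bonds have made, the charge on O3 and the charge on H3, all at the transition state. Next comes the evenness of the bond changes. The synchronicity at the transition state of the sulfur at more substituted carbon path, 0.98, is larger than that at the transition state of the sulfur at less substituted carbon path, 0.88. Then the atom that changes partner from one path to the other: S7 goes to C5 on one and to C9 on the other. What does it carry in each? The charge on S7 at the transition state of the sulfur at less substituted carbon path, 0.64 e, is more positive than that at the transition state of the sulfur at more substituted carbon path, 0.60 e. Do the two products lie apart in energy? The reaction energy in electronic energy between the separate, relaxed molecules of the two sides at ωB97M-V/def2-TZVP//B3LYP-D3(BJ)/def2-SVP in the gas phase on the sulfur at more substituted carbon path, -31.6 kcal/mol, and that on the sulfur at less substituted carbon path, -31.9 kcal/mol, are about the same. One last check: what do the barriers look like at the level that supplied the geometries? The barrier in electronic energy above the separated molecules at B3LYP-D3(BJ)/def2-SVP in the gas phase on the sulfur at more substituted carbon path, 6.5 kcal/mol, is lower than that on the sulfur at less substituted carbon path, 8.8 kcal/mol.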